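Two bonds have to be made and one has to be broken in `[H]/N=[C:7](\C/[N:8]=[C:4](/C)N)[NH:5]C>>[H]/N=[C:7]1\C[N:8]1[C@:4](C)(N)[NH:5]C`: N5-C4 and C7-N8 form, N5-C7 breaks, and C4-N8 drops to a single bond. In the reactant, C7 carries three groups: an imine nitrogen with its hydrogen, the nitrogen N5 with a methyl group and a hydrogen on it, and a methylene carbon. That methylene carbon is bonded to N8, and N8 is joined by a double bond to C4, which carries a methyl group and an amino group. In the product, N5 is bonded to C4, and C4 has four single bonds: to N5, to N8, to the carbon of its methyl group and to the nitrogen of its amino group. C7 keeps its imine nitrogen and its methylene carbon and is now bonded to N8. C7, the methylene carbon and N8 make up a three-membered ring in the product. N5 thus passes from C7 to C4, and N8 takes its place on C7.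

At the transition state the reacting atoms form a ring of four atoms, N5, C4, N8 and C7, and the changing bonds are the sides of that ring. This leaves several matters open. How high does the path go? Where along the stretch in which the bonds change does the transition state lie? And do the bonds change together, or one after the other? Among N5-C4, C7-N8 and N5-C7, which changes when?

Throughout, the bond orders are of Wiberg's kind, in the IAO basis and the charges are IAO charges. The level is B3LYP-D3(BJ)/def2-SVP in the gas phase and the energies are given in electronic energy, unless something else is named; a barrier is counted from the minimum at the reactant end of the path.

The atoms to watch on the path are N5, with C4 and C7 as its two partners, and N8, with C7 as its new partner. In the calculation, at 25% of the stretch of the path in which the bonds change the electronic energy at B3LYP-D3(BJ)/def2-SVP in the gas phase is 46.8 kcal/mol above the minimum at the reactant end of the path, with N5-C4 at 1.99 Å (bond order 0.29), C7-N8 at 2.17 Å (0.08), N5-C7 at 1.45 Å (0.97).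

The next thing to look for is the top of the climb. Where does it come? The transition state comes at 66% of the stretch of the path in which the bonds change, and judged by how far the bond changes have come, the transition state is late. This saddle point presents a barrier in electronic energy above the minimum at the reactant end of the path at B3LYP-D3(BJ)/def2-SVP in the gas phase that comes to 76.9 kcal/mol. Beside it stands a barrier in electronic energy above the minimum at the reactant end of the path at ωB97M-V/def2-TZVP//B3LYP-D3(BJ)/def2-SVP in the gas phase that comes to 72.4 kcal/mol.

The bonds themselves remain to be compared along the whole stretch. As for the sequence, along the path N5-C4 changes before C7-N8, and along the path N5-C4 changes before N5-C7. The remaining pair is the bond being made at C7 and the bond being broken there: along the path C7-N8 and N5-C7 change together. Placed on the stretch, N5-C4 reaches half of its change at 35% of the stretch of the path in which the bonds change, C7-N8 reaches half of its change at 63% of that stretch and N5-C7 reaches half of its change at 64% of that stretch.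

Two comparisons concern the saddle point alone. At the transition state, N5-C4 is further along than N5-C7. C7-N8 and N5-C7 are about equally far along at the transition state.

What remains to look at lies beyond the transition state: the same three distances, N5 to C4, C7 to N8 and N5 to C7, and the same three bond orders. In the computed path, at 74% of the stretch of the path in which the bonds change the electronic energy at B3LYP-D3(BJ)/def2-SVP in the gas phase is 73.7 kcal/mol above the minimum at the reactant end of the path, with N5-C4 at 1.51 Å (bond order 0.90), C7-N8 at 1.57 Å (0.80), N5-C7 at 1.89 Å (0.36). At 74% of that stretch the path is not yet at its end: the energy there lies 35.8 kcal/mol above the minimum at the product end of the path. The step has a 37.9 kcal/mol reaction energy in electronic energy between the minima at the two ends of the path at B3LYP-D3(BJ)/def2-SVP in the gas phase.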